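What is the barrier of the step `CC(C)C[C:2](/[CH:6]=[C:9](/C)[O:8][CH:7]=O)=[O:3]>>CC(C)C/[C:2](=[CH:6]/[C:9](C)=[O:8])[O:3][CH:7]=O`, and how does its number depend on where the count starts and on the level of theory?

On the left, the formyl carbon C7 is bonded to the enol oxygen O8. O8 is bonded to C9, which also carries a methyl group, and C9 is double-bonded to C6. C6 is joined to the ketone carbon C2, which bears O3 and an isobutyl group. On the right, the formyl group stands on O3. O3-C7 forms and O8-C7 breaks. C2-C6 and C9-O8 each rise to a double bond, while O3-C2 and C6-C9 each drop to a single bond. The step drawn here, read from left to right, is a 1,5-shift of an acyl group between the two oxygens of an enol ester of a 1,3-dicarbonyl compound.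

The forecaster reasoned that the small formyl group was the most electrophilic acyl group and left O3 a comfortable angle of approach. It thought that O3 was only weakly nucleophilic. It expected a partly tetrahedral C7 with two elongated carbon-oxygen bonds. No solvent or catalyst would stabilise the developing charge separation. For the two ends of the step, the forecaster reasoned that reactant and product were constitutional twins in which the methyl and isobutyl groups swapped roles. It expected the effects of that exchange to cancel roughly, and it expected a step close to thermoneutral.

Now the energies. Barriers are counted from the reactant at its lowest located minimum; unless something else is named they are given in electronic energy, in the gas phase, at ωB97M-V/def2-TZVP//B3LYP-D3(BJ)/def2-SVP. The calculation arrives at a barrier of 11.6 kcal/mol in electronic energy above the reactant at its lowest located minimum at ωB97M-V/def2-TZVP//B3LYP-D3(BJ)/def2-SVP in the gas phase. The blind forecast of 29.0 kcal/mol for the barrier in electronic energy above the reactant at its lowest located minimum at ωB97M-V/def2-TZVP//B3LYP-D3(BJ)/def2-SVP in the gas phase was 17.4 kcal/mol too high.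

The path offers a starting point of its own, and from there the climb comes out as a barrier of 11.6 kcal/mol in electronic energy above the minimum at the reactant end of the path at ωB97M-V/def2-TZVP//B3LYP-D3(BJ)/def2-SVP in the gas phase.

The next question concerns the method applied to one set of structures. Here the barrier in electronic energy above the reactant at its lowest located minimum in the gas phase, always with the saddle point and the minima on both sides as optimised at B3LYP-D3(BJ)/def2-SVP, comes to 10.2 kcal/mol at B3LYP-D3(BJ)/def2-SVP, 10.2 kcal/mol at B3LYP-D3(BJ)/def2-TZVP, 9.1 kcal/mol at PBE0-D3(BJ)/def2-SVP and 11.6 kcal/mol at ωB97M-V/def2-TZVP. On a change of basis set, set against B3LYP-D3(BJ)/def2-SVP, B3LYP-D3(BJ)/def2-TZVP//B3LYP-D3(BJ)/def2-SVP moves the barrier, counted from the reactant at its lowest located minimum, by 0.1 kcal/mol, which counts as about the same, both in electronic energy in the gas phase. On a change of functional, set against B3LYP-D3(BJ)/def2-SVP, PBE0-D3(BJ)/def2-SVP//B3LYP-D3(BJ)/def2-SVP lowers the barrier, counted from the reactant at its lowest located minimum, by 1.1 kcal/mol, both in electronic energy in the gas phase.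

The step leads to `CC(=O)/C=C(/CC(C)C)OC=O`. The path ends with a 1.4 kcal/mol reaction energy in electronic energy between the minima at the two ends of the path at ωB97M-V/def2-TZVP//B3LYP-D3(BJ)/def2-SVP in the gas phase. It also carries a 0.8 kcal/mol reaction energy in electronic energy between the minima at the two ends of the path at B3LYP-D3(BJ)/def2-SVP in the gas phase. The calculation adds a -0.6 kcal/mol reaction energy in electronic energy between the separate, relaxed molecules of the two sides at ωB97M-V/def2-TZVP//B3LYP-D3(BJ)/def2-SVP in the gas phase. The blind forecast of 1.0 kcal/mol for the reaction energy in electronic energy between the separate, relaxed molecules of the two sides at ωB97M-V/def2-TZVP//B3LYP-D3(BJ)/def2-SVP in the gas phase was 1.6 kcal/mol too high, which counts as a hit.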